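`O=[S@@:6](c1ccoc1)[O:8][CH2:7][C:3]#[CH:9]`

Sulfur S6 in `[CH:9]#[C:3][CH2:7][O:8][S@@:6](=O)c1ccoc1` carries three groups as drawn: a furan ring, attached through a ring carbon one position removed from the ring oxygen; a terminal oxygen joined by a double bond; and the singly bonded oxygen O8. O8 bears the methylene carbon C7, and C7 is joined to C3, the inner carbon of a terminal alkyne whose outer carbon, C9, bears one hydrogen. The change as drawn is `O=[S@@:6](c1ccoc1)[O:8][CH2:7][C:3]#[CH:9]>>O=[S@:6](c1ccoc1)([CH:9]=[C:3]=[CH2:7])=[O:8]`. As drawn, from left to right, this step is a [2,3] rearrangement of a propargyl sulfinate to an allenyl sulfone. The new bond C9-S6 forms between the alkyne end and sulfur, and C7-O8 breaks. O8-S6 rises to a double bond, C3-C7 rises to a double bond, and C9-C3 drops from a triple to a double bond. In `[CH2:7]=[C:3]=[CH:9][S:6](=O)(=[O:8])c1ccoc1`, C3 stands between two double bonds and carries no hydrogen, C7 is a methylene end, and S6 bears two doubly bonded oxygens, the furan ring and C9. At the saddle point the reacting atoms form a ring of five atoms. Each barrier stands above the reactant at its lowest located minimum; one level serves throughout, B3LYP-D3(BJ)/def2-SVP, and the energies are electronic; the geometries are those optimised in the gas phase, and a solvent model enters by single-point energies on them. The barrier of this step is 32.4 kcal/mol in the gas phase, 30.6 kcal/mol in a conductor-like polarizable continuum model of acetonitrile: the change of medium shifts the barrier by -1.8 kcal/mol. Across the 79 steps counted in this class, the shift of the barrier has -1.9 kcal/mol as its median and -3.1 kcal/mol to -1.3 kcal/mol as the span of eight in ten; this step is one of the counted; it lies within that span. Turning to a further step of this class, take 1.9 kcal/mol off its barrier in the gas phase to estimate the one in the conductor-like model of acetonitrile; the margin on that is 1.2 kcal/mol, the farthest that the span runs from its median; the margin tells how well the one medium's barrier can stand in for the other's, nothing on the continuum model's accuracy; with 1.2 kcal/mol of margin on 1.9 kcal/mol, eight cases of ten share the sign of the shift, while its size runs from -3.1 kcal/mol to -1.3 kcal/mol. On the present step 32.4 kcal/mol less 1.9 kcal/mol comes out at 30.5 kcal/mol; the calculation in the conductor-like model of acetonitrile gives 30.6 kcal/mol, and that leaves 0.1 kcal/mol, inside the margin; the barrier in the gas phase, left as it is, lies 1.8 kcal/mol from the value computed in the conductor-like model of acetonitrile.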